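The ketene `O=[C:9]=[CH:6]F` carries one fluorine and one hydrogen on C6, and C6 is doubly bonded to C9, which bears nothing beyond C6 and its own oxygen. The aldehyde `FC(F)(F)c1cccc([CH:2]=[O:1])c1` has its carbonyl group at C2 and O1. C2 bears one hydrogen and an aryl ring, and that ring has a trifluoromethyl group meta to C2.

Joining these two molecules takes two new bonds: C6-C2 forms and C9-O1 forms, in the same step. C6-C9 drops to a single bond, and C2-O1 drops to a single bond. The product of either path holds a four-membered lactone ring. In that ring C6 keeps its fluorine and C2 keeps its aryl ring, and these two carbons are now neighbours. The starting molecules and the list of changing bonds are thus common to both paths, and the fork lies in the name of the product. One path, `O=[C:9]=[CH:6]F.FC(F)(F)c1cccc([CH:2]=[O:1])c1>>O=[C:9]1[C@@H:6](F)[C@H:2](c2cccc(C(F)(F)F)c2)[O:1]1`, ends in the trans lactone `O=C1O[C@@H](c2cccc(C(F)(F)F)c2)[C@@H]1F`. The other, `O=[C:9]=[CH:6]F.FC(F)(F)c1cccc([CH:2]=[O:1])c1>>O=[C:9]1[C@H:6](F)[C@H:2](c2cccc(C(F)(F)F)c2)[O:1]1`, ends in the cis lactone `O=[C:9]1[O:1][C@@H:2](c2cccc(C(F)(F)F)c2)[C@H:6]1F`. As drawn, the two products differ in the configuration at C6 alone.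

The forecaster reasoned that fluorine was very small and would impose little penalty on either arrangement. It expected an attraction between the aryl ring and the fluorine-bearing carbon to draw the two groups onto the same face. The forecaster expected that the cis lactone path would have the lower barrier. It guessed a figure for the gap as well.

Energies are given in electronic energy at ωB97M-V/def2-TZVP//B3LYP-D3(BJ)/def2-SVP in the gas phase, unless something else is named, and a barrier is counted from the separated molecules. On the order of the two paths, the blind forecast that the cis lactone path would have the lower barrier does not hold: the barrier in electronic energy above the separated molecules at ωB97M-V/def2-TZVP//B3LYP-D3(BJ)/def2-SVP in the gas phase on the trans lactone path, 11.1 kcal/mol, is lower than that on the cis lactone path, 13.0 kcal/mol. The blind forecast of 1.5 kcal/mol for the gap by which the cis lactone path would lie below the other, both barriers taken in electronic energy above the separated molecules at ωB97M-V/def2-TZVP//B3LYP-D3(BJ)/def2-SVP in the gas phase, came out 3.4 kcal/mol too large.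

Attention now passes to the reacting atoms in the two saddle points. For what comes next, by bond order is meant the Wiberg bond order in the IAO basis, by charge the IAO charge, at B3LYP-D3(BJ)/def2-SVP. The optimised structures have C6-C2 at 2.57 Å and C9-O1 at 1.76 Å at the transition state of the trans lactone path, and C6-C2 at 2.47 Å and C9-O1 at 1.78 Å at the transition state of the cis lactone path. The transition state is early in both paths. Between the two structures, the two paths are about the same in the C9-O1 distance, the charge on C9 and the charge on C2, all at the transition state.

The differences lie elsewhere. At the new carbon-carbon contact, C6-C2 at the transition state of the trans lactone path, 2.57 Å, is longer than that bond at the transition state of the cis lactone path, 2.47 Å. For the atom that carries the fluorine, the charge on C6 at the transition state of the trans lactone path, -0.04 e, is more negative than that at the transition state of the cis lactone path, -0.01 e. At the aldehyde oxygen, the charge on O1 at the transition state of the trans lactone path, -0.35 e, is more positive than that at the transition state of the cis lactone path, -0.39 e.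

With these structures in hand, the energies can be set side by side. The trans lactone path is favoured over the cis lactone path, of the paths computed, and the barrier in electronic energy above the separated molecules at ωB97M-V/def2-TZVP//B3LYP-D3(BJ)/def2-SVP in the gas phase of the trans lactone path lies 1.9 kcal/mol below that of the cis lactone path. A second pair of barriers can be placed beside these: the barrier in electronic energy above the separated molecules at B3LYP-D3(BJ)/def2-SVP in the gas phase on the cis lactone path, 7.7 kcal/mol, is higher than that on the trans lactone path, 5.7 kcal/mol. The two lactones themselves come next: the reaction energy in electronic energy between the separate, relaxed molecules of the two sides at ωB97M-V/def2-TZVP//B3LYP-D3(BJ)/def2-SVP in the gas phase on the cis lactone path, -41.3 kcal/mol, and that on the trans lactone path, -41.7 kcal/mol, are about the same.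

Does the C6-C2 distance at the transition state go along with the barrier here?

In this pair the lower barrier in electronic energy above the separated molecules at ωB97M-V/def2-TZVP//B3LYP-D3(BJ)/def2-SVP in the gas phase goes with the longer C6-C2 distance at the transition state.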